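A: I have this step, `CO[C:2](=[O:4])[N-:9][N+:3]#[C:5]c1ccc(C(C)=O)cc1>>CO[c:2]1[o:4][c:5](-c2ccc(C(C)=O)cc2)[n:3][n:9]1`, and I cannot picture what happens at its top. Can you walk me through it?

B: Let us make it one pointed question: at the saddle point, how close has O4 come to C5? As drawn, from left to right, this step is a ring closure of an N-acyl nitrile imine to a 1,3,4-oxadiazole. The ring closes through the carbonyl oxygen of the alkoxycarbonyl group on nitrogen, not through that group's alkoxy oxygen.

Start with the drawn reactant. The chain runs C2, N9, N3, C5. C2 carries the methoxy group and the carbonyl oxygen O4. N9 bears the formal negative charge and N3 the formal positive charge, and N3 is triply bonded to C5. C5 carries the aryl ring, which has an acetyl group at its para position.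

Now the drawn product. It holds a five-membered ring. One bond forms, C5-O4, and none breaks. As drawn, C2-O4 drops to a single bond, N9-C2 rises to a double bond, and C5-N3 goes from triple to double.

That leaves three questions open. How far apart are the two ring-closing atoms at the top? How far has each bond moved there? Does the charge on either atom shift on the way?

Take the distance. The optimised saddle point has a C5-O4 distance of 2.23 Å at the transition state, and the ring ends with a C5-O4 distance of 1.38 Å at the product end of the path.

For the second question we need a scale. Bond orders are Wiberg bond orders in the IAO basis and charges are IAO charges, at B3LYP-D3(BJ)/def2-SVP. The new bond stands with a bond order of 0.23 for C5-O4 at the transition state, and C5-O4 stands at 20% of its change in bond order. The bonds whose drawn order changes carry a bond order of 1.56 for C2-O4, a bond order of 1.17 for N9-C2 and a bond order of 2.16 for C5-N3. The saddle point is early, and along the path the bonds change in one stage.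

On the charges, the path opens with C5 with a charge of 0.10 e at the reactant end of the path, and the saddle point has C5 with a charge of 0.21 e at the transition state. For the oxygen, the calculation starts from O4 with a charge of -0.49 e at the reactant end of the path and reaches O4 with a charge of -0.47 e at the transition state.

Now for the heights: the setting, unless another is named: free energy (low modes after Grimme, 1 atm), ωB97M-V/def2-TZVP//B3LYP-D3(BJ)/def2-SVP, the gas phase; a barrier is measured from the reactant at its lowest located minimum. How high is the climb to that saddle point? The calculation arrives at a barrier of 10.1 kcal/mol at ωB97M-V/def2-TZVP//B3LYP-D3(BJ)/def2-SVP in the gas phase, in free energy (low modes after Grimme, 1 atm), above the reactant at its lowest located minimum.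

And where does the step end? The ring lies at a reaction energy of -28.5 kcal/mol at ωB97M-V/def2-TZVP//B3LYP-D3(BJ)/def2-SVP in the gas phase, in free energy (low modes after Grimme, 1 atm), between the reactant and the product, each at its lowest located minimum.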